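The drawing `O=C(C(F)(F)F)[C:5]#[N+:7][S-:9].CO[C@H](C)[CH:3]=[O:6]>>CO[C@H](C)[C@H:3]1[C:5](C(=O)C(F)(F)F)=[N:7][S:9][O:6]1` places a trifluoroacetyl group on C5 and, on C3, a hydrogen and a carbon that bears a methoxy group, a methyl group and a hydrogen. As drawn, from left to right, this step is a 1,3-dipolar cycloaddition of a nitrile sulfide to a carbonyl group. This way round is one of two ways in which these two partners could add; calculation alone does not settle which way such partners take in an experiment. In the first reactant, C5 is triply bonded to N7, which bears a formal positive charge, and S9, the terminal atom of the chain, bears a formal negative charge. The second reactant is an aldehyde in which C3 is doubly bonded to O6, and the carbon next to C3 is a stereocentre with its configuration drawn. Two bonds form between the molecules. C5-C3 joins the two carbons, one from each partner, and S9-O6 joins the terminal sulfur to the carbonyl oxygen. C3-O6 drops to a single bond. C5-N7, a triple bond in the reactant, is a double bond in the product. Neither formal charge remains in the product, where N7 is a neutral nitrogen and S9 is a sulfur with two single bonds, one to N7 and one to O6. The product is a ring of five atoms: C3, C5, N7, S9 and O6. C3 carries four different substituents in the product, the hydrogen, the side chain, C5 and O6, and the drawing gives this new stereocentre one specified configuration. The ketone carbonyl of the trifluoroacetyl group stands directly beside the new ring double bond at C5. Nothing was optimised in a solvent model: the gas-phase geometries are kept, and the energy in such a model is computed on them as they are; every barrier is taken from the separated molecules; the barriers told here are electronic energies, all at B3LYP-D3(BJ)/def2-SVP. This step has a barrier of 5.7 kcal/mol in the gas phase and one of 7.9 kcal/mol in a conductor-like polarizable continuum model of acetonitrile: the change of medium shifts the barrier by +2.2 kcal/mol. In the class as counted, 49 steps, this change of medium moves the barrier by +3.8 kcal/mol in the median; +2.1 kcal/mol to +5.4 kcal/mol covers eight of ten steps; this step does not belong to those counted and lies within that span; like most steps that carry a note of their own, this step was left out of the count. As for a further step of this class, the class's rule gives that step's barrier in the conductor-like model of acetonitrile as the one in the gas phase plus 3.8 kcal/mol; the margin on that is 1.7 kcal/mol, the span's greatest distance from the median; no error of a continuum model is in that margin, only the spread of the shift. For the step at hand, 5.7 kcal/mol plus 3.8 kcal/mol gives 9.5 kcal/mol, and the calculation in the conductor-like model of acetonitrile has 7.9 kcal/mol, and that leaves 1.6 kcal/mol, inside the margin; the barrier in the gas phase, left as it is, lies 2.2 kcal/mol from the value computed in the conductor-like model of acetonitrile.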